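The forecaster saw only the structures, the bonds that change, the level, the medium and the question asked; it saw no number of the calculation. The reaction as drawn is `FC(F)(F)c1cccc([C:2](=[O:7])/[CH:1]=[C:5](/C(F)(F)F)[O:4][SiH3:3])c1>>FC(F)(F)c1cccc(/[C:2]([O:7][SiH3:3])=[CH:1]/[C:5](C(F)(F)F)=[O:4])c1`. The step drawn here, read from left to right, is a 1,5-shift of a silyl group between the two oxygens of a silyl enol ether of a 1,3-dicarbonyl compound. In the reactant, Si3 sits on O4, and C5 carries O4 and the trifluoromethyl group. C2 carries the aryl ring and the carbonyl oxygen O7, and C1 links C2 to C5. Across the step O7-Si3 forms and O4-Si3 breaks. C2-C1 rises to a double bond and C1-C5 drops to a single bond. C5-O4 rises to a double bond and O7-C2 drops to a single bond. The product therefore has silicon on O7 and a trifluoromethyl ketone at C5.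

The forecaster pictured Si3 bound to both oxygens at the saddle point. It reasoned that silicon would accommodate such a bridged, five-coordinate environment easily. A comparable carbon migration should then demand a steeper climb. The forecaster assumed that the substituents would tune the energies of the two ends more than the barrier. The reactant side was expected to be somewhat more stable, since its carbonyl would be conjugated with the aryl ring and the product's ketone would suffer from the electron-withdrawing trifluoromethyl group. A mildly uphill step should push the transition state a little toward the product. The forecaster judged silyl shifts of this kind to be close to symmetric at silicon, and it concluded that the transition state would be central. In the forecaster's view the forming O7-Si3 bond would be slightly longer than the breaking O4-Si3 bond, and both would be stretched beyond a normal silicon-oxygen single bond.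

The optimised reactant has O4-Si3 measuring 1.73 Å at the reactant end of the path. The saddle point, with a single imaginary frequency of 263i cm-1, shows O4-Si3 measuring 1.91 Å at the transition state. The forecast of 1.97 Å for O4-Si3 was 0.06 Å too long, which counts as a hit. The other silicon-oxygen contact ends as O7-Si3 measuring 1.72 Å at the product end of the path. At the saddle point the calculation has O7-Si3 measuring 1.92 Å at the transition state. The forecast of 2.03 Å for O7-Si3 was 0.11 Å too long, which counts as a hit.

How high does the saddle point stand? Barriers are counted from the minimum at the reactant end of the path; unless something else is named they are given in electronic energy with zero-point energy, in the gas phase, at ωB97X-D/def2-TZVP//B3LYP-D3(BJ)/def2-SVP. On the geometries optimised at B3LYP-D3(BJ)/def2-SVP, the saddle point's and those of the minima on both sides, the barrier in electronic energy with zero-point energy above the minimum at the reactant end of the path in the gas phase comes to 6.3 kcal/mol at B3LYP-D3(BJ)/def2-SVP, 5.8 kcal/mol at B3LYP/6-31G(d), 5.5 kcal/mol at B3LYP-D3(BJ)/6-31G(d), 6.7 kcal/mol at B3LYP-D3(BJ)/def2-TZVP and 7.1 kcal/mol at ωB97X-D/def2-TZVP. The blind forecast of 19.0 kcal/mol for the barrier in electronic energy with zero-point energy above the minimum at the reactant end of the path at ωB97X-D/def2-TZVP//B3LYP-D3(BJ)/def2-SVP in the gas phase was 11.9 kcal/mol too high.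

How far have the bonds come at the saddle point? By bond order is meant the Wiberg bond order in the IAO basis, by charge the IAO charge, at B3LYP-D3(BJ)/def2-SVP. The silicon-oxygen pair shows an O7-Si3 bond order of 0.46 at the transition state and an O4-Si3 bond order of 0.46. The carbon-carbon bonds of the backbone stand at a C2-C1 bond order of 1.28 and a C1-C5 bond order of 1.41. Its carbon-oxygen bonds stand at a C5-O4 bond order of 1.39 and an O7-C2 bond order of 1.40. The reactant carries -0.51 e on O4 at the reactant end of the path and -0.44 e on O7. At the saddle point the same two oxygens carry -0.45 e on O4 at the transition state and -0.46 e on O7. Silicon goes with 0.87 e on Si3 at the reactant end of the path and then 0.85 e on Si3 at the transition state. In the imaginary motion, O7-Si3 makes up 50% of the stretching of the two forming and breaking bonds in the imaginary mode, and O4-Si3 makes up 50% of the stretching of the two forming and breaking bonds in the imaginary mode. O7-Si3 has covered 61% of the way to its product bond order at the transition state, and O4-Si3 has covered 39% of the way to its product bond order. The two forming and breaking bonds have made 50% of their change in bond order on average. Along the path the bonds change in one stage. The blind forecast that the transition state would be central holds: the transition state is central.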